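I have this step in front of me: `c1coc([C:9]2=[CH:3][C@@H:2]3[CH:7]=[CH:5][C@H:11]2[CH2:6][CH2:1]3)c1>>c1coc(-[c:9]2[cH:11][cH:5][cH:7][cH:2][cH:3]2)c1.[CH2:6]=[CH2:1]`.

Two bonds have to break: C11-C6 and C2-C1. No bond is drawn as forming. I look at what those two breaks free. C6 and C1 make up a two-carbon bridge, and C2 and C11 each hold one end of it. Once both bonds are gone, that bridge has nothing left to hold it. C1-C6 rises to a double bond, and the bridge leaves as `C=C`. Now the six-membered ring. It runs C9, C3, C2, C7, C5, C11 and back to C9. As drawn, the reactant has two double bonds in it, C3-C9 and C5-C7. C9 bears the furan ring. That ring of six carbons stays whole and ends up as the benzene ring of `[cH:7]1[cH:5][cH:11][c:9](-c2ccco2)[cH:3][cH:2]1`, with the furan ring still on C9.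

As drawn, from left to right, this step is a retro-Diels-Alder loss of an alkene from a bicyclooctadiene to an arene.

I fix the ground I stand on. The saddle point and the minima on both sides were optimised at B3LYP-D3(BJ)/def2-SVP. Every other level here is a single point on those geometries. Two questions are open. How high is the saddle point at each level? What does each level give for the reaction energy?

Unless something else is named, an energy here is an electronic energy at B3LYP-D3(BJ)/def2-SVP in the gas phase and a barrier is counted from the reactant at its lowest located minimum. At the geometry's own level, this step carries a barrier of 30.3 kcal/mol in electronic energy above the reactant at its lowest located minimum at B3LYP-D3(BJ)/def2-SVP in the gas phase. I turn to the first single point, and the step carries a barrier of 35.8 kcal/mol in electronic energy above the reactant at its lowest located minimum at M06-2X/6-31G(d)//B3LYP-D3(BJ)/def2-SVP in the gas phase. The second single point yields a barrier of 37.1 kcal/mol in electronic energy above the reactant at its lowest located minimum at ωB97X-D/6-311+G(d,p)//B3LYP-D3(BJ)/def2-SVP in the gas phase.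

Now the reaction energies. I start again at the geometry's own level and write down a reaction energy of -1.4 kcal/mol in electronic energy between the separate, relaxed molecules of the two sides at B3LYP-D3(BJ)/def2-SVP in the gas phase. The first single point yields a reaction energy of 4.4 kcal/mol in electronic energy between the separate, relaxed molecules of the two sides at M06-2X/6-31G(d)//B3LYP-D3(BJ)/def2-SVP in the gas phase. The second one yields a reaction energy of 2.0 kcal/mol in electronic energy between the separate, relaxed molecules of the two sides at ωB97X-D/6-311+G(d,p)//B3LYP-D3(BJ)/def2-SVP in the gas phase.

Last, I set the barriers of the two single points against the geometry's own level, in the same order. With B3LYP-D3(BJ)/def2-SVP as the reference, M06-2X/6-31G(d)//B3LYP-D3(BJ)/def2-SVP gives a barrier, counted from the reactant at its lowest located minimum, that is 5.5 kcal/mol higher, in electronic energy in the gas phase. Then the second single point. With B3LYP-D3(BJ)/def2-SVP as the reference, ωB97X-D/6-311+G(d,p)//B3LYP-D3(BJ)/def2-SVP gives a barrier, counted from the reactant at its lowest located minimum, that is 6.8 kcal/mol higher, in electronic energy in the gas phase.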